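The diene `FC(F)(F)/[CH:8]=[CH:6]/[CH:7]=[CH2:3]` carries a trifluoromethyl group on its end carbon C8, while its other end, C3, is a bare methylene. The aldehyde `Clc1ccccc1[CH:5]=[O:4]` has an aryl ring on the carbonyl carbon C5, and that ring bears a chlorine on the carbon next to the point of attachment. The product as drawn is `FC(F)(F)[C@@H:8]1[CH:6]=[CH:7][CH2:3][C@@H:5](c2ccccc2Cl)[O:4]1`. As drawn, from left to right, this step is a hetero-Diels-Alder reaction of a diene with a heterodienophile. Two bonds form, C3-C5 and C8-O4, so a six-membered ring closes. C7-C6 rises to a double bond, and C3-C7, C6-C8 and C5-O4 each drop to a single bond.

The forecaster reasoned that the trifluoromethyl group would strip electron density from the diene and that the chlorine-bearing aryl ring would leave the aldehyde electron-poor too. Neither sense of donor-acceptor matching would then be available. With no Lewis acid on the oxygen, the carbonyl pi bond should also be slow to react. Both points should weigh on the barrier. For the energy of the whole step, the forecaster reasoned that two pi bonds would be traded for two sigma bonds. It expected the new carbon-oxygen sigma bond to bring a smaller net gain than in an all-carbon cycloaddition. The conjugation lost on both partners should temper the energy released as well.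

What follows is electronic energy at ωB97M-V/def2-TZVP on geometries from B3LYP-D3(BJ)/def2-SVP in the gas phase, with each barrier counted from the separated molecules, wherever nothing else is named. The transition state is exo, and its reacting atoms form a ring of six atoms. The calculation places this saddle point behind a barrier of 26.5 kcal/mol at ωB97M-V/def2-TZVP//B3LYP-D3(BJ)/def2-SVP in the gas phase, in electronic energy, above the separated molecules. The blind forecast of 33.0 kcal/mol for the barrier in electronic energy above the separated molecules at ωB97M-V/def2-TZVP//B3LYP-D3(BJ)/def2-SVP in the gas phase turned out 6.5 kcal/mol too high.

That figure is bare electronic energy. Zero-point energy is the energy of vibration that remains in a molecule at absolute zero. Including it brings a barrier of 28.2 kcal/mol at ωB97M-V/def2-TZVP//B3LYP-D3(BJ)/def2-SVP in the gas phase, in electronic energy with zero-point energy, above the separated molecules. Enthalpy comes next, with a barrier of 27.4 kcal/mol at ωB97M-V/def2-TZVP//B3LYP-D3(BJ)/def2-SVP in the gas phase, in enthalpy, above the separated molecules. The step to free energy, with all modes harmonic, yields a barrier of 42.3 kcal/mol at ωB97M-V/def2-TZVP//B3LYP-D3(BJ)/def2-SVP in the gas phase, in free energy (harmonic, 1 atm), above the separated molecules. Treating the low modes after Grimme yields a barrier of 43.3 kcal/mol at ωB97M-V/def2-TZVP//B3LYP-D3(BJ)/def2-SVP in the gas phase, in free energy (low modes after Grimme, 1 atm), above the separated molecules. The standard state is the remaining choice: the harmonic treatment then stands at a barrier of 40.4 kcal/mol at ωB97M-V/def2-TZVP//B3LYP-D3(BJ)/def2-SVP in the gas phase, in free energy (harmonic, 1 M), above the separated molecules. The low modes after Grimme stand at a barrier of 41.4 kcal/mol at ωB97M-V/def2-TZVP//B3LYP-D3(BJ)/def2-SVP in the gas phase, in free energy (low modes after Grimme, 1 M), above the separated molecules.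

All of these count from the separated molecules. The two partners also form a complex, and the same saddle point then lies behind a barrier of 30.2 kcal/mol at ωB97M-V/def2-TZVP//B3LYP-D3(BJ)/def2-SVP in the gas phase, in electronic energy, above the complex of the two partners. From that complex, the free-energy count with the low modes after Grimme comes to a barrier of 33.4 kcal/mol at ωB97M-V/def2-TZVP//B3LYP-D3(BJ)/def2-SVP in the gas phase, in free energy (low modes after Grimme, 1 atm), above the complex of the two partners.

The step ends in the ring. The path has a -23.2 kcal/mol reaction energy at ωB97M-V/def2-TZVP//B3LYP-D3(BJ)/def2-SVP in the gas phase, in electronic energy, between the minima at the two ends of the path. The smaller basis gives a -19.4 kcal/mol reaction energy at B3LYP-D3(BJ)/def2-SVP in the gas phase, in electronic energy, between the minima at the two ends of the path. The two sides show a -26.9 kcal/mol reaction energy at ωB97M-V/def2-TZVP//B3LYP-D3(BJ)/def2-SVP in the gas phase, in electronic energy, between the separate, relaxed molecules of the two sides. The blind forecast of -14.0 kcal/mol for the reaction energy in electronic energy between the separate, relaxed molecules of the two sides at ωB97M-V/def2-TZVP//B3LYP-D3(BJ)/def2-SVP in the gas phase turned out 12.9 kcal/mol too high.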